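Which groups sit at the reacting atoms of `COC(OC)/[CH:7]=[S+:4]/[O-:8].CC(=O)[C:5]#[CH:6]>>COC(OC)[C@H:7]1[S:4][O:8][C:5](C(C)=O)=[CH:6]1`? In the sulfine, C7 carries one hydrogen and a dimethoxymethyl group and is double-bonded to S4, which bears a formal positive charge and is bonded to O8, which bears a formal negative charge. In the alkyne, C5 carries an acetyl group, C6 carries one hydrogen, and a triple bond joins the two. The step drawn here, read from left to right, is a 1,3-dipolar cycloaddition of a sulfine (a thiocarbonyl oxide) to an alkyne. This sulfine has two forms, and this step starts from the one with the larger group on carbon across from the oxygen; its barrier and reaction energy count from that form alone.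

Which new bonds does the drawing call for? Two bonds form: C7-C6 joins the sulfine carbon to the alkyne carbon with the hydrogen, and O8-C5 joins the sulfine oxygen to the alkyne carbon with the acetyl group.

What becomes of the multiple bonds? C7-S4 drops to a single bond. C6-C5 is a double bond in the product. The product as drawn has no formal charges on S4 and O8.

What does the product contain? It is a five-membered ring of C7, S4, O8, C5 and C6. C7 is a stereocentre, with four different neighbours: its hydrogen, the dimethoxymethyl group, S4 and C6.

Each barrier stands above the separated molecules; no structure was relaxed in a solvent model: each such model acts on the gas-phase geometries as they are; every barrier here is an electronic energy at B3LYP-D3(BJ)/def2-SVP. This step's barrier is 2.1 kcal/mol in the gas phase and 4.1 kcal/mol in a conductor-like polarizable continuum model of toluene, and the shift is +2.0 kcal/mol. Looking at all 695 counted steps of this class, the same change of medium shifts the barrier by +1.7 kcal/mol in the median, and by +0.9 kcal/mol to +2.3 kcal/mol in eight of ten; this step is one of the counted; it lies within that span. Where a further step of this class comes in, the estimate of the barrier in the conductor-like model of toluene is the value in the gas phase plus 1.7 kcal/mol, plus or minus 0.8 kcal/mol, the farthest that the span runs from its median; that margin is on the change of medium alone. On the present step 2.1 kcal/mol plus 1.7 kcal/mol comes out at 3.8 kcal/mol; in the conductor-like model of toluene the calculation finds 4.1 kcal/mol; the two lie 0.3 kcal/mol apart, inside the margin; had nothing been added, 2.0 kcal/mol would lie between the two. The def2-SVP basis is too small for the bonds of oxidised sulfur. B3LYP-D3(BJ)/def2-SVP puts this step's gas-phase barrier too low: on the same geometries ωB97M-V/def2-TZVP gives 14.6 kcal/mol.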